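We begin at the reactant end of the path, with the two partners as drawn and every bond where the drawing puts it, and we write the whole step on the board: `Br[C:3]#[N+:9][O-:6].COC(=O)[C:5]1=[CH:2]C(=O)C=CC1=O>>COC(=O)[C@:5]12C(=O)C=CC(=O)[C@H:2]1[O:6][N:9]=[C:3]2Br`. As drawn, from left to right, this step is a 1,3-dipolar cycloaddition of a nitrile oxide to an alkene.

Let us read the left side slowly. In the bromine-bearing partner, the bromine sits on C3, C3 is triple-bonded to N9, and N9 carries O6. N9 bears the formal plus charge and O6 the formal minus. The other partner is a six-membered ring with two ring carbonyl groups and two carbon-carbon double bonds. One of those double bonds, C5-C2, is the one that reacts. C5 carries the ester group and stands next to a ring carbonyl carbon; C2 carries a hydrogen and stands next to the other ring carbonyl carbon. The remaining ring double bond appears unchanged on the right side of the arrow.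

Now the right side. Two bonds form: C3 joins C5, and O6 joins C2. C3, N9, O6, C2 and C5 now make up a five-membered ring fused to the six-membered one, with the bromine still on C3 and the ester group still on C5. C5-C2 drops to a single bond, and C3-N9 is drawn double where it was drawn triple. At the transition state the reacting atoms form a ring of five atoms, and the ester group is s-cis: its carbonyl oxygen stands on the same side of its bond to C5 as the double bond C5-C2.

We need two conventions on the board. What follows is electronic energy at B3LYP-D3(BJ)/def2-SVP in the gas phase wherever nothing else is named, with each barrier counted from the complex of the two partners. Also, by bond order is meant the Wiberg bond order in the IAO basis.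

We put a finger on C3 and C5, and on O6 and C2. At 4% of the stretch of the path in which the bonds change the electronic energy at B3LYP-D3(BJ)/def2-SVP in the gas phase is 5.6 kcal/mol above the complex of the two partners, with C3-C5 at 2.62 Å (bond order 0.05), O6-C2 at 2.49 Å (0.08).

Where on this stretch does the transition state lie? The transition state lies at 37% of the stretch of the path in which the bonds change.

How high is it? The climb comes out as a 10.8 kcal/mol barrier at B3LYP-D3(BJ)/def2-SVP in the gas phase, in electronic energy, above the complex of the two partners. Beside it stands a 13.5 kcal/mol barrier at ωB97M-V/def2-TZVP//B3LYP-D3(BJ)/def2-SVP in the gas phase, in electronic energy, above the complex of the two partners.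

How far have the two forming bonds come at the transition state? At the transition state the two forming bonds stand, on average, at 27% of their change in bond order; under 40% counts as early and over 60% as late, so it is early; the per cent of the stretch measures something else, the place on the way. The path runs in one stage.

Once again we read C3-C5 and O6-C2. At 51% of the stretch of the path in which the bonds change the electronic energy at B3LYP-D3(BJ)/def2-SVP in the gas phase is 8.7 kcal/mol above the complex of the two partners, with C3-C5 at 2.08 Å (bond order 0.44), O6-C2 at 2.04 Å (0.42).

The point at 51% of that stretch is not the path's end: its energy stands 39.3 kcal/mol above the minimum at the product end of the path. The calculation gives a -30.6 kcal/mol reaction energy at B3LYP-D3(BJ)/def2-SVP in the gas phase, in electronic energy, between the minima at the two ends of the path. For steps of this kind the more reliable ωB97M-V/def2-TZVP puts the reaction energy about 10 kcal/mol lower than B3LYP-D3(BJ)/def2-SVP does, which would make it about -41 kcal/mol for this step.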